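Start with what you can read off the drawing: `CC[N+:3](=[CH2:4])[O-:9].FC(F)(F)[C:7]1=[CH:6]CCC1>>CC[N:3]1[CH2:4][C@@H:6]2CCC[C@:7]2(C(F)(F)F)[O:9]1`. What sits on the reacting atoms? The nitrone has an ethyl group on N3, and N3 is bonded to both reacting ends, C4 and O9. C4 is a bare methylene end. Its partner is `FC(F)(F)[C:7]1=[CH:6]CCC1`, where the trifluoromethyl group sits on C7 of the five-membered ring and C6, next to it, carries a hydrogen. Two bonds form, C4-C6 and O9-C7, while C4-N3 and C6-C7 each drop to a single bond. The product holds a new five-membered ring running through N3, C4, C6, C7 and O9.

Now make one change. Replace the ethyl group with a cyclopropyl group, and you have `[CH2:4]=[N+:3]([O-:9])C1CC1`. Where does the change stand? It stands on N3, which forms neither new bond but lies next to both C4 and O9.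

What should that change do? The forecaster reasoned that a cyclopropyl group could donate through its bent ring bonds into the nitrone pi system. That donation should raise the filled orbital of the nitrone and make it a better donor toward the trifluoromethyl alkene. An ethyl group would donate more weakly. The forecaster pictured the nitrone as the electron-rich partner and the alkene as the electron-poor one. A stronger donor on nitrogen should then lower the barrier. The forecaster judged the room each group takes near the reacting ends to be nearly a wash. The forecaster concluded that the cyclopropyl member would have the lower barrier, and it guessed a figure for the gap.

The setting, unless another is named: electronic energy, ωB97M-V/def2-TZVP//B3LYP-D3(BJ)/def2-SVP, the gas phase, with a barrier measured from the separated molecules. The blind forecast that the cyclopropyl member would have the lower barrier does not hold: the barrier in electronic energy above the separated molecules at ωB97M-V/def2-TZVP//B3LYP-D3(BJ)/def2-SVP in the gas phase for the cyclopropyl member, 12.8 kcal/mol, is higher than that for the ethyl member, 10.4 kcal/mol. On the size of the gap, the blind forecast of 1.2 kcal/mol for the gap by which the cyclopropyl member would lie below the other, both barriers taken in electronic energy above the separated molecules at ωB97M-V/def2-TZVP//B3LYP-D3(BJ)/def2-SVP in the gas phase, came out 3.6 kcal/mol too large. Read from one member to the other, the barrier in electronic energy above the separated molecules at ωB97M-V/def2-TZVP//B3LYP-D3(BJ)/def2-SVP in the gas phase of the cyclopropyl member lies 2.4 kcal/mol above that of the ethyl member.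

Now turn to the two transition states. N3 stands next to C4 and O9. The bonds to ask about are C4-C6 and then O9-C7, along with the charges on the four atoms that form them. Charges are IAO charges and bond orders are Wiberg bond orders in the IAO basis, at B3LYP-D3(BJ)/def2-SVP. Set the two saddle points side by side, and the two members are about the same in the C4-C6 distance, the O9-C7 distance, the charge on C4, the charge on O9, the charge on C6 and the charge on C7, all at the transition state.

Where on the path does each saddle point stand? The transition state is early in both members. And where does the step end? The reaction energy in electronic energy between the separate, relaxed molecules of the two sides at ωB97M-V/def2-TZVP//B3LYP-D3(BJ)/def2-SVP in the gas phase for the ethyl member, -38.5 kcal/mol, and that for the cyclopropyl member, -39.2 kcal/mol, are about the same.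

What do you see at the level used for the geometries? The barrier in electronic energy above the separated molecules at B3LYP-D3(BJ)/def2-SVP in the gas phase for the cyclopropyl member, 7.1 kcal/mol, is higher than that for the ethyl member, 4.2 kcal/mol.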